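On seeing an anion drawn beside a cation, the forecaster thought of a substitution at a methyl carbon. It reasoned that the oxygen would come in opposite the sulfur while the sulfide left in the same motion. The forecaster argued that a methyl carbon should leave the approach of the nucleophile unobstructed. It reasoned that the sulfonium sulfur should be an excellent leaving group, since its departure would cancel a charge where other leaving groups would create one. The forecaster pictured the oppositely charged partners as drawn to each other in the complex, with the oxygen expected to wait near the methyl carbon. It thought that a polar medium would screen the charges, so that the barrier above the complex should be moderate and would stop short of vanishing. For the geometry, the forecaster expected both partial bonds to be stretched beyond their ordinary lengths. It reasoned that turning an ion pair into two neutral molecules should release much energy, so the saddle point was expected to come before the midpoint.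

What has to be settled before any of this can be tested? To begin with, who is who: partner A is `[OH-:3]`, which bears O3, and partner B is `C[S+:5](C)[CH3:7]`, which bears S5 and C7. The whole step is `[OH-:3].C[S+:5](C)[CH3:7]>>[OH:3][CH3:7].C[S:5]C`. As drawn, O3-C7 forms and C7-S5 breaks, and nothing else in the two molecules changes its connections.

Where do the atoms stand at the saddle point? Take the bond to oxygen. The optimised structure has O3-C7 measuring 2.16 Å at the transition state, against O3-C7 measuring 1.42 Å at the product end of the path. On that distance, the blind forecast of 2.05 Å for O3-C7 at the transition state came out 0.11 Å too short, which counts as a hit. Now the bond to sulfur. The path starts with C7-S5 measuring 1.81 Å at the reactant end of the path, and the saddle point shows C7-S5 measuring 2.17 Å at the transition state. The forecast of 2.30 Å for C7-S5 came out 0.13 Å too long, which counts as a hit.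

A length alone does not say how much bonding there is, and a second yardstick is needed. A word on terms: by bond order is meant the Wiberg bond order in the IAO basis, by charge the IAO charge, at B3LYP-D3(BJ)/ma-def2-SVP (with p functions on hydrogen). In these terms the calculation finds an O3-C7 bond order of 0.33 at the transition state and a C7-S5 bond order of 0.60. How far along is that? O3-C7 has covered 32% of the way to its product bond order, and C7-S5 has covered 40% of the way to its product bond order. On average the two forming and breaking bonds stand at 36% of their change in bond order. As to the place of the saddle point on the path, the blind forecast that the transition state would be early holds: this is an early transition state.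

Has charge already moved between the partners at that point? In the calculation, partner A has given up 0.27 e of charge at the transition state. On single atoms, the oxygen goes from a charge of -1.20 e on O3 at the reactant end of the path to a charge of -1.04 e on O3 at the transition state. The sulfur goes from a charge of 0.76 e on S5 at the reactant end of the path to a charge of 0.43 e on S5 at the transition state.

Only now does the question of height make sense, and it needs a convention before it needs a number. Here it is: what follows is electronic energy at B3LYP-D3(BJ)/def2-TZVP on geometries from B3LYP-D3(BJ)/ma-def2-SVP (with p functions on hydrogen) in a conductor-like polarizable continuum model of acetonitrile wherever nothing else is named, with each barrier counted from the complex of the two partners; the geometries were optimised in that medium too. What does the step give back once it is over? The two ends of the path are joined by a -31.9 kcal/mol reaction energy in electronic energy between the minima at the two ends of the path at B3LYP-D3(BJ)/def2-TZVP//B3LYP-D3(BJ)/ma-def2-SVP (with p functions on hydrogen) in a conductor-like polarizable continuum model of acetonitrile. How much does the height depend on the functional chosen? On fixed structures, keeping the structures of the saddle point and of the minima on both sides as B3LYP-D3(BJ)/ma-def2-SVP (with p functions on hydrogen) gave them, the barrier in electronic energy above the complex of the two partners in a conductor-like polarizable continuum model of acetonitrile is 16.1 kcal/mol at B3LYP-D3(BJ)/ma-def2-SVP (with p functions on hydrogen), 17.3 kcal/mol at PBE0-D3(BJ)/def2-TZVP, 19.6 kcal/mol at ωB97M-V/def2-TZVP, 19.4 kcal/mol at ωB97X-D/def2-TZVP and 15.2 kcal/mol at B3LYP-D3(BJ)/def2-TZVP. The climb from the complex to the saddle point comes out as a barrier in electronic energy above the complex of the two partners at B3LYP-D3(BJ)/def2-TZVP//B3LYP-D3(BJ)/ma-def2-SVP (with p functions on hydrogen) in a conductor-like polarizable continuum model of acetonitrile that comes to 15.2 kcal/mol. Set against it, the blind forecast of 12.0 kcal/mol for the barrier in electronic energy above the complex of the two partners at B3LYP-D3(BJ)/def2-TZVP//B3LYP-D3(BJ)/ma-def2-SVP (with p functions on hydrogen) in a conductor-like polarizable continuum model of acetonitrile came out 3.2 kcal/mol too low.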